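Let us start with what the drawing shows. The diene `[CH2:7]=[CH:1][C:8](=[CH2:4])CC` carries an ethyl group on C8, the inner carbon that is joined to C1 and to the methylene end C4; its other methylene end is C7. The partner `[CH2:2]=[CH:5]C=O` has its formyl group on C5, and C2 is a bare methylene end. Two bonds form, C7-C2 and C4-C5. C7-C1, C8-C4 and C2-C5 each drop to a single bond, and C1-C8 rises to a double bond. In the product `CC[C:8]1=[CH:1][CH2:7][CH2:2][C@@H:5](C=O)[CH2:4]1` the formyl group stands on C5, next to C4. The transition state is an endo ring of six reacting atoms with the diene s-cis.

How high is this saddle point, and what do we mean when we ask that? We need a convention before any energy goes on the board: barriers are counted from the separated molecules; unless something else is named they are given in electronic energy, in the gas phase, at ωB97M-V/def2-TZVP//B3LYP-D3(BJ)/def2-SVP. Under that convention we write a barrier of 16.0 kcal/mol in electronic energy above the separated molecules at ωB97M-V/def2-TZVP//B3LYP-D3(BJ)/def2-SVP in the gas phase.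

Now we walk through the kinds of energy. With the vibrational ground state included, the calculation gives a barrier of 17.9 kcal/mol in electronic energy with zero-point energy above the separated molecules at ωB97M-V/def2-TZVP//B3LYP-D3(BJ)/def2-SVP in the gas phase. The enthalpy of activation is the enthalpy of the transition state minus that of the starting point, thermal terms included. For this step it comes out as a barrier of 17.0 kcal/mol in enthalpy above the separated molecules at ωB97M-V/def2-TZVP//B3LYP-D3(BJ)/def2-SVP in the gas phase. The next entry is a barrier of 30.6 kcal/mol in free energy (harmonic, 1 atm) above the separated molecules at ωB97M-V/def2-TZVP//B3LYP-D3(BJ)/def2-SVP in the gas phase. What does the treatment of the low modes do to it? We find a barrier of 31.2 kcal/mol in free energy (low modes after Grimme, 1 atm) above the separated molecules at ωB97M-V/def2-TZVP//B3LYP-D3(BJ)/def2-SVP in the gas phase. And with the other standard state the same saddle point has a barrier of 29.3 kcal/mol in free energy (low modes after Grimme, 1 M) above the separated molecules at ωB97M-V/def2-TZVP//B3LYP-D3(BJ)/def2-SVP in the gas phase.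

From where do we count? For the other starting point the computed value is a barrier of 16.8 kcal/mol in electronic energy above the complex of the two partners at ωB97M-V/def2-TZVP//B3LYP-D3(BJ)/def2-SVP in the gas phase. The free energy from the same zero appears as a barrier of 20.2 kcal/mol in free energy (low modes after Grimme, 1 M) above the complex of the two partners at ωB97M-V/def2-TZVP//B3LYP-D3(BJ)/def2-SVP in the gas phase. How far apart do the two zeros lie at the level of the geometry? There, counted from the complex of the two partners the barrier in electronic energy at B3LYP-D3(BJ)/def2-SVP in the gas phase is 2.5 kcal/mol higher than counted from the separated molecules. One caution: in a basis of this size each partner borrows the other's basis functions once the two are close, which lowers the complex and the transition state by a few kcal/mol against the separated molecules (basis-set superposition).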